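`O=C(O)c1ccc(N[CH2:7][c:8]2c(-c3cc[nH]c3)o[n:10][c:3]2-[c:4]2[c:1]([C:5](F)(F)[F:2])ccc[c:6]2[Cl:9])cc1F`
`CC[CH2:17][n:14]1c2ccc(C(=O)N/N=C/c3ccc(Cl)cc3Cl)cc2[n:15][c:12]1-[c:16]1[c:11](Cl)cc(Cl)c[cH:18]1`

An isoxazole ring and a benzene ring meet at the single bond C3-C4 in compound P, `O=C(O)c1ccc(N[CH2:7][c:8]2c(-c3cc[nH]c3)o[n:10][c:3]2-[c:4]2[c:1]([C:5](F)(F)[F:2])ccc[c:6]2[Cl:9])cc1F`. A benzimidazole and a benzene ring meet at the single bond C12-C16 in compound Q, `CC[CH2:17][n:14]1c2ccc(C(=O)N/N=C/c3ccc(Cl)cc3Cl)cc2[n:15][c:12]1-[c:16]1[c:11](Cl)cc(Cl)c[cH:18]1`. Each axis runs from a carbon of the azole ring to a carbon of the benzene ring, and in each drawing the rest of the molecule hangs off those two rings. In each the step is the passage of two linked aromatic rings through one plane. Both passages were computed the same way, from one drawing of each molecule. Both geometries and energies were obtained with OrbMol v2, which is a neural network potential. When I read a drawing like these, I start at the axis and look at the atoms on either side of it. Of the four atoms beside the axis of compound P, C6 bears a chlorine, C1 bears a trifluoromethyl group, C8 bears a methylene carbon and N10 is bare. Next to the axis of compound Q, N14 bears a methylene carbon, N15 is bare, C11 bears a chlorine and C18 bears a hydrogen. On the azole side the pattern is the same in both, and on the benzene side the two part ways.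

Take compound P first, and picture the benzene ring turning about C3-C4 while the isoxazole stays put. Going through the plane brings C8 of compound P past C1 and N10 past C6. The angle between the two ring planes of compound P moves from about 90° through 11° at the top to about 75°. At the top the torsion C8-C3-C4-C6 of compound P comes to 174°. H7 sits on the methylene carbon attached to C8, and F2 belongs to the trifluoromethyl group on C1. Where C8 of compound P passes C1, H7···F2 closes to 2.01 Å at the top. Cl9 is the chlorine on C6. On the edge where N10 of compound P faces C6, the closest contact at the top is N10···Cl9 at 2.71 Å. C1-C5 of compound P turns as well on the way. At the outset C3-C4 of compound P is 1.48 Å, at the top 1.51 Å, at the finish 1.48 Å. The angle C3-C4-C6 of compound P is 120° at the outset, 119° at the top and 120° at the finish. Energies are gas-phase electronic energy, measured from the first minimum. The turn demands a climb of 28.2 kcal/mol to the saddle point for compound P. A single starting conformer stands behind each barrier. End minus start of compound P is 0.4 kcal/mol, too little to call one the lower. The potential approximates ωB97M-V with def2-TZVPD.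

Now picture the same turn in compound Q, with the benzene ring going round on C12-C16. In the flat form of compound Q N14 lines up with C18, and N15 with C11. The angle between the two ring planes of compound Q reads 2° at the top, against about 65° at the outset and about 90° at the finish. H17 sits on the first carbon of the propyl chain on N14, and H18 is the hydrogen on C18. On the edge where N14 of compound Q faces C18, the closest contact at the top is H17···H18 at 1.80 Å. Its turn crosses a saddle point 10.9 kcal/mol above the start for compound Q. End minus start of compound Q comes to 0.7 kcal/mol, and the two count as level. Each molecule has one computed saddle point here, and more may exist. Now set the two barriers side by side. The barrier of compound P is 17.3 kcal/mol higher than that of compound Q. Before you pin that gap on the axis alone, look at the far ends of the drawings: compound P also carries a pyrrole ring and a fluorinated benzoic acid, and compound Q a hydrazone arm ending in a dichlorophenyl ring. The molecules differ in more than the groups next to the axis.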